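`C/[N:5]=[CH:6]/[O:4][CH:9]=O>>C[N:5]([CH:6]=[O:4])[CH:9]=O`

`C/[N:5]=[CH:6]/[O:4][C:9](=O)c1ccco1>>C[N:5]([CH:6]=[O:4])[C:9](=O)c1ccco1`

Read from left to right, both reactions drawn here are of one class: each is a Mumm rearrangement.

The single change between the two structures is the group on C9: a hydrogen atom in the hydrogen member, and in the 2-furyl member a furan ring bonded through its carbon next to the ring oxygen. That group stands directly on C9, an atom of both the bond that forms and the bond that breaks. Each reactant has a methyl group on N5, a double bond from N5 to C6, a hydrogen atom on C6 and a single bond from C6 to O4. O4 carries C9, which also has a double bond to an oxygen atom of its own. In both reactions N5-C9 forms and O4-C9 breaks; C6-O4 rises to a double bond and C6-N5 drops to a single bond. Each product is an imide, with the methyl group, a formyl group made up of C6 and O4, and the acyl group around C9 all on N5. In the product of the hydrogen member that acyl group is a formyl group as well; in the product of the 2-furyl member it is a carbonyl group that bears the furan ring. The five-membered furan ring is drawn alike on both sides of the arrow.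

Each structure is the one optimised at B3LYP-D3(BJ)/def2-SVP, whatever the level of its energy; the numbers compared are electronic energies in the gas phase; at 1.0 kcal/mol or less a gap counts as too close to call; the zero of both barriers is the reactant at its lowest located minimum. The hydrogen member's barrier stands at 22.8 kcal/mol and the 2-furyl member's at 21.5 kcal/mol at B3LYP-D3(BJ)/def2-SVP, a gap of 1.3 kcal/mol with the 2-furyl member as the lower. For the hydrogen member the barrier at B3LYP-D3(BJ)/def2-TZVP is 22.0 kcal/mol, for the 2-furyl member it is 21.6 kcal/mol; with 0.4 kcal/mol between the two, the barriers are too close to call. Set against B3LYP-D3(BJ)/def2-SVP, B3LYP-D3(BJ)/def2-TZVP moves the hydrogen member's barrier by -0.8 kcal/mol and the 2-furyl member's by +0.1 kcal/mol; the gap, the 2-furyl member's barrier less the hydrogen member's, goes from -1.3 kcal/mol to -0.4 kcal/mol: a move of 0.9 kcal/mol. For the 136 pairs counted in this class, which 109 reactions make up, a single barrier moves by a median of 0.5 kcal/mol, the gap of a pair by a median of 0.2 kcal/mol, signs left aside; eight of ten gaps keep within 0.4 kcal/mol; the order that is called at B3LYP-D3(BJ)/def2-SVP, in 70 pairs, stands at B3LYP-D3(BJ)/def2-TZVP in 67, is turned round in none and is too close to call in 3; the count holds this pair too. Where a further pair of the class comes in, carry the gap over from B3LYP-D3(BJ)/def2-SVP to B3LYP-D3(BJ)/def2-TZVP unchanged and allow 0.4 kcal/mol, which covers eight cases of ten; a barrier by itself moves by 0.5 kcal/mol in the median, at least twice as far as a gap (0.2 kcal/mol); the 0.4 kcal/mol comes from the spread of the gaps' moves and holds nothing of the error of either level. The gap of this pair moves by 0.9 kcal/mol, which lies beyond the 0.4 kcal/mol of eight in ten; and the order that is called at B3LYP-D3(BJ)/def2-SVP cannot be called at B3LYP-D3(BJ)/def2-TZVP.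

How often such an estimate holds was counted on some computed cases of the class; for further cases it may hold less often.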